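Bonds to track in `COc1cccc([CH2:6][CH2:8][O:7][C:2](SC)=[S:3])c1>>COc1cccc([CH:6]=[CH2:8])c1.CS[C:2](=[O:7])[SH:3]`: H6-S3, H6-C6 and C8-O7.

As drawn, from left to right, this step is a Chugaev elimination.

The left side is one molecule, `COc1cccc([CH2:6][CH2:8][O:7][C:2](=[S:3])SC)c1`. It is a benzene ring with a methoxy group and, meta to that group, a two-carbon chain. C6 is the chain carbon attached to the ring, which makes it a benzylic methylene carbon, and H6 is one of its two hydrogens. C8 is the second methylene carbon, at the end of the chain, and it carries O7. O7 links the chain to C2, a thiocarbonyl carbon that also bears a methylthio group. S3 is the thiocarbonyl sulfur, double-bonded to C2.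

The right side is two molecules. One is `[CH2:8]=[CH:6]c1cccc(OC)c1`, an aryl alkene in which C6 and C8 are the two alkene carbons, with C8 as the terminal methylene end. The other is `CS[C:2](=[O:7])[SH:3]`, a small carbonyl compound in which O7 is the carbonyl oxygen on C2 and S3 is a thiol sulfur holding the former H6.

New on the product side is H6-S3, a sulfur-hydrogen bond. Gone are H6-C6, a carbon-hydrogen bond at the benzylic position, and C8-O7, the single link between the aryl part and the C2 part. C6-C8 rises to a double bond. O7-C2 rises to a double bond. C2-S3 drops to a single bond. The reacting atoms H6, C6, C8, O7, C2 and S3 number six.

Both reaction energies are differences between the separate, relaxed molecules of the two sides, product side less reactant side; throughout this class one molecule becomes two; everything here is at B3LYP-D3(BJ)/def2-SVP in the gas phase, the geometries and harmonic frequencies too.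

The correction of this step is -5.1 kcal/mol: its reaction energy is 12.1 kcal/mol in electronic energy and 7.0 kcal/mol with zero-point energy.

The correction is a change in zero-point energy, the energy that every vibration keeps even at absolute zero: where one molecule splits, some of its vibrations turn into translation and rotation of the two parts, which takes from the product side's zero-point energy.

Over all 8,144 computed steps in which one molecule becomes two, whatever their class, none larger than 24 non-hydrogen atoms, -3.8 kcal/mol is the median correction, and from -5.0 kcal/mol to -2.4 kcal/mol lie four in five; a step of an unknown class can go by this: take 3.8 kcal/mol off its electronic reaction energy, give or take 1.4 kcal/mol.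

Among 152 counted steps of this class the median correction is -5.0 kcal/mol; -5.5 kcal/mol to -4.5 kcal/mol holds four in five; this step's own correction lies inside that range.

On a further step of the class the estimate of the reaction energy with zero-point energy is its electronic reaction energy less 5.0 kcal/mol, give or take 0.5 kcal/mol, as far as that range reaches from the median; neither margin says how accurate a reaction energy is at this level: each measures the spread of the correction.

This step by the coarser rule: 8.3 kcal/mol, against 7.0 kcal/mol from the calculation, a gap of 1.3 kcal/mol, inside that rule's margin of 1.4 kcal/mol.

By the class's median, 12.1 kcal/mol less 5.0 kcal/mol, the estimate for this step is 7.1 kcal/mol: a gap of 0.1 kcal/mol to the computed 7.0 kcal/mol, inside the class's margin of 0.5 kcal/mol; here the class's rule comes nearer.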